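The task is to trace the step `CS[C:4](=[S:3])[O:6][CH2:1]/[CH:5]=[CH:8]/c1ccc(C#N)cc1>>CS[C:4]([S:3][C@H:8](c1ccc(C#N)cc1)[CH:5]=[CH2:1])=[O:6]` along its path from the reactant end to the product end.

On the reactant side, C4 carries a methylthio group, a doubly bonded S3 and a singly bonded O6. O6 is joined to the methylene carbon C1, and C1 is joined to C5. C5 is double-bonded to C8, which carries a benzene ring with a cyano group in the para position. On the product side, S3 is joined to C8, which carries the same ring, a hydrogen and C5. C5 is double-bonded to the terminal carbon C1, and O6 is a carbonyl oxygen on C4. The methylthio group stays on C4 throughout, and the ring stays on C8. The chain S3, C4, O6, C1, C5, C8 holds the reacting atoms, and its two ends, S3 and C8, are the atoms that join. So S3-C8 forms and O6-C1 breaks. In the drawing, C4-O6 rises to a double bond and S3-C4 drops to a single bond. Likewise, C1-C5 rises to a double bond and C5-C8 drops to a single bond.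

As drawn, from left to right, this step is a [3,3] rearrangement of an O-allylic thiono compound to the S-allylic thiolo compound, drawn as one step.

What follows is electronic energy at B3LYP-D3(BJ)/def2-SVP in the gas phase, with each barrier counted from the minimum at the reactant end of the path, wherever nothing else is named. Bond orders are Wiberg bond orders in the IAO basis. The two bonds to watch along the path are S3-C8 and O6-C1. At 1% of the stretch of the path in which the bonds change, the electronic energy at B3LYP-D3(BJ)/def2-SVP in the gas phase is 13.3 kcal/mol above the minimum at the reactant end of the path, with S3-C8 at 2.88 Å (bond order 0.04), O6-C1 at 1.51 Å (0.83).

Where does the transition state lie? The transition state comes at 35% of the stretch of the path in which the bonds change. The climb to it is a barrier of 24.4 kcal/mol in electronic energy above the minimum at the reactant end of the path at B3LYP-D3(BJ)/def2-SVP in the gas phase, beside a barrier of 30.7 kcal/mol in electronic energy above the minimum at the reactant end of the path at ωB97M-V/def2-TZVP//B3LYP-D3(BJ)/def2-SVP in the gas phase. At this transition state the six reacting atoms form a ring, roughly as in the boat form of cyclohexane.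

How far have the bond changes come at the transition state? Judged by how far the bond changes have come at the transition state, 46% on average (under 40% early, over 60% late), the transition state is central; the per cent of the stretch says where it lies on the way, which is another measure.

Which of the two bonds, S3-C8 or O6-C1, has come further at that point? O6-C1 is further along than S3-C8 at the transition state.

Do the two bonds change together or one after the other? Along the path S3-C8 lags behind O6-C1. In the calculation, O6-C1 has made half of its change by 27% of the stretch of the path in which the bonds change, while S3-C8 has made half of its change by 56% of that stretch. The path has a single stage.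

The same two bonds come back into view at the close of that stretch. At 100% of the stretch of the path in which the bonds change, the electronic energy at B3LYP-D3(BJ)/def2-SVP in the gas phase is 10.0 kcal/mol above the minimum at the reactant end of the path, with S3-C8 at 1.99 Å (bond order 0.85), O6-C1 at 2.71 Å (0.01). The path goes on beyond the point at 100% of that stretch: the energy there is still 14.0 kcal/mol above the minimum at the product end of the path. The calculation finds a reaction energy of -4.0 kcal/mol in electronic energy between the minima at the two ends of the path at B3LYP-D3(BJ)/def2-SVP in the gas phase.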